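Two drawings for the board today: `O[C@@H:2]1CC/[C:10]1=[N:5]/[OH:3]>>O[CH2:2]CC[C:10]#[N+:5][O-:3]` and `C/[C:9](=[CH:6]\O)[C:7](C)(O)[CH:13]=O>>C[C:9]1([CH:13]=O)[CH:6](O)[C:7]1(C)O`. We call them the first reaction and the second reaction, in that order, and we read each one slowly, atom by atom, with the labels in front of us.

We begin with the first reaction. What goes in is a small ring compound of seven heavy atoms, built on a four-membered carbon ring. Walking round the ring we meet C2, which bears a hydroxyl group and one hydrogen, then two methylene carbons, then C10, which is bonded back to C2. C10 carries no hydrogen; it is double-bonded to N5, N5 bears O3, and O3 bears H3. The molecule is a cyclobutane with an oxime group on C10 and a hydroxyl group on the neighbouring ring carbon C2. Counting off the drawing, we find two hydrogens on each methylene carbon, one on C2, one on the hydroxyl oxygen and H3 on O3: seven bonds to hydrogen.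

Now the right-hand side of the arrow. The product has no ring at all. C10-C2 breaks, and the four carbons of the old ring lie in one open chain. At one end of that chain C2-H3 forms: the hydrogen that sat on O3 now sits on C2, and O3-H3 breaks in the same step. C2 bears its hydroxyl group and two hydrogens, the former H3 among them, and the stereocentre drawn at C2 is gone. At the other end of the chain N5-C10 rises to a triple bond. The drawing gives N5 a formal plus charge and O3 a formal minus charge, and that end of the chain is now a nitrile oxide. Where we started with an oxime on a ring, we end with an open-chain alcohol that carries a nitrile oxide at its other end. One bond forms and two break, and at the transition state the reacting atoms C2, C10, N5, O3 and H3 form a ring of five atoms.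

Each barrier is counted from the minimum at the reactant end of the path; all stand at ωB97M-V/def2-TZVP on geometries from B3LYP-D3(BJ)/def2-SVP in the gas phase. Temperature 298.15 K; zero-point and thermal terms from a frequency calculation at B3LYP-D3(BJ)/def2-SVP. From electronic energy to free energy, the first reaction's barrier in kcal/mol reads 65.9 (electronic energy), 61.8 (zero-point energy added), 61.9 (enthalpy), 61.6 (free energy, harmonic, 1 atm), 61.6 (free energy, low modes after Grimme, 1 M).

The second reaction starts from an open chain of nine heavy atoms, with no ring in the drawing. C9 and C6 share a carbon-carbon double bond. C6 bears a hydroxyl group and a hydrogen, and that end of the molecule is an enol. C9 bears a methyl group and is joined to C7. C7 carries no hydrogen: its four partners are C9, a methyl group, a hydroxyl group and C13, and C13 is the carbon of an aldehyde group. Off the drawing we count three hydrogens on each methyl group, one on C6, one on C13 and one on each hydroxyl oxygen: ten bonds to hydrogen.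

On the right of the arrow the aldehyde group has changed its seat. C7-C13 breaks and C9-C13 forms. The aldehyde group moves from C7 to C9. C7-C6 forms in the same step, and C9-C6 drops to a single bond. The carbons C6, C7 and C9 now make a three-membered ring, and the double bond of the reactant is gone. C9 bears its methyl group and the aldehyde group, C7 keeps its methyl and hydroxyl groups, and C6 keeps its hydroxyl group and its hydrogen. Every hydrogen stays on the atom that held it at the start. Two bonds form and one breaks, and at the transition state the reacting atoms C6, C7, C9 and C13 form a ring of four atoms.

The barrier of the second reaction, kind by kind, in kcal/mol: 68.8 (electronic energy), 67.4 (with zero-point energy), 66.8 (enthalpy), 68.5 (free energy, harmonic, 1 atm), 68.1 (free energy, low modes after Grimme, 1 M).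

Side by side on the board, one or more of the bonds that form or break in the first reaction end at a hydrogen atom, in the second reaction none does; both start from one molecule and end as one; the two are paired because their electronic barriers lie within 5.0 kcal/mol, their heavy atoms within three, they share no molecule and are not of one class.

Back on the drawings, the first reaction opens a ring and the second reaction closes one: a four-membered ring is lost in the one, a three-membered ring appears in the other. Each reaction breaks one carbon-carbon bond. The first reaction then makes a carbon-hydrogen bond and gives up an oxygen-hydrogen bond, while the second reaction makes two carbon-carbon bonds. Both keep every atom they start with, and in both the product is an isomer of the reactant. Nitrogen stands in the first reaction alone, and the charges drawn on the nitrile oxide have no counterpart in the second reaction, whose product keeps its two hydroxyl groups and its aldehyde group.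

From 1 atm to 1 M neither free-energy barrier moves: in each reaction one species becomes one saddle point. What is left of the last step once the standard state is set aside, 0.0 in the first reaction and -0.4 kcal/mol in the second, is the low modes' treatment after Grimme.

The second reaction's barrier is the higher in both: by 2.9 kcal/mol in electronic energy and by 6.5 kcal/mol in free energy (low modes after Grimme, 1 M), a gap wider by 3.6 kcal/mol. Zero-point energy changes the first reaction's barrier less the second's by -2.7, the step to enthalpy by +0.7, the step to free energy by -2.0 and the last step by +0.4 kcal/mol: -3.6 kcal/mol in all, from -2.9 kcal/mol in electronic energy to -6.5 kcal/mol in free energy (low modes after Grimme, 1 M); a plus raises the first reaction's barrier against the second's. No other step moves the gap as far as zero-point energy does; among pairs of this kind (a hydrogen at the changing bonds in one reaction alone; both from one molecule to one) drawn as this one is, computed alike, in which one step leads at all, it is that step in 74 of every 100; zero-point energy and the step to enthalpy pull against each other. Zero-point energy shifts the first reaction's barrier by -4.1 and the second reaction's by -1.4 kcal/mol; 2.7 kcal/mol lies between the two steps, and the lower one is the first reaction's.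

O3-H3 sits on the oxime group, at the end of the chain that runs from C10 through N5 to O3, outside the four-membered ring of the drawing. The first reaction has seven modes above 2,500 cm-1 in the reactant and six at the saddle point; the second has ten and ten; in both the first count equals the number of bonds to hydrogen atoms; in the first reaction one bond to hydrogen breaks, O3-H3, and one such mode is missing at the saddle point; in the second reaction none breaks and none is missing.

Both drawings carry their hydrogens on carbon and on oxygen, and for the stretches of those bonds and for everything else, the modes above 2,500 cm-1 move the first reaction's barrier by -5.3 and the second's by -0.2 kcal/mol: the first reaction's part is the lower by 5.1 kcal/mol; all other modes together move the first's by +1.2 and the second's by -1.2 kcal/mol.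

Our pair has one hydrogen on the move, H3, and it belongs to the first reaction: as in 79 of 100 pairs of this kind, the reaction with a hydrogen among the atoms whose bonds form or break has the lower zero-point step; this share is counted over all pairs of the kind, and asks only which zero-point step is the lower. Stretches of bonds to hydrogen make up the modes above 2,500 cm-1; the first reaction's saddle point has one such stretch fewer than the reactant, that of the bond to hydrogen that breaks, and that stretch's zero-point energy comes off the barrier; of the 5.1 kcal/mol that the modes above 2,500 cm-1 put between the two zero-point steps, all other modes together take back 2.4 kcal/mol.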